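The forecaster thought first of a ring contraction. The reactant `O=[C:8]1[N:5]=N[C:2](O)=[C:6]1O` is a five-membered ring, and the product `O=[C:8]=[C:6](O)[C:2]1(O)N=[N:5]1` carries a three-membered ring of C2 and two nitrogen atoms, attached to an open chain that runs from C6 to C8. N5 leaves C8 and ends on C2: C8-N5 breaks and C2-N5 forms. C6 stays bonded to both carbon atoms throughout. In the drawn structures C2-C6 drops to a single bond and C8-C6 rises to a double bond.

What would the saddle point look like? The forecaster pictured a bridged arrangement, with N5 expected to be partly bonded to C2 and to C8 at once. The forecaster judged the two hydroxyl groups to give the shift no help. It reasoned that they stabilise the conjugated reactant, and that the product gives this stabilisation up for a small ring and a reactive cumulated unit. The forecaster concluded that the transition state should therefore lie late, close to the product in character.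

How long would the two changing bonds be there? The forecaster reasoned that C2 and N5 already lie across the ring from one another in the reactant, so that the new bond would have a short way to travel. It expected the forming bond to be somewhat longer than an ordinary single bond. The breaking bond was expected to stretch considerably before the cumulated unit could form.

How high would the barrier be? The forecaster mistook C8-N5, an acyl-azo bond without amide resonance, for a strong amide-type bond; it argued that this bond has to be broken with no compensating push, and it expected a very high barrier.

Now the optimised geometry, beginning with the bond that forms. The four reacting atoms C2, C6, C8 and N5 make up a ring at the saddle point. There the calculation finds C2-N5 at 1.88 Å at the transition state, to be set beside C2-N5 at 1.45 Å at the product end of the path. The blind forecast of 1.75 Å for C2-N5 at the transition state is 0.13 Å shorter than the calculated value and counts as a hit.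

The bond that breaks comes next. The path starts with C8-N5 at 1.51 Å at the reactant end of the path, and the saddle point has C8-N5 at 2.37 Å at the transition state. On this distance, the forecast of 2.05 Å for C8-N5 is 0.32 Å shorter than the calculated value.

How far have the two bonds come in terms of bond order? A convention is needed here: bond orders are Wiberg bond orders in the IAO basis and charges are IAO charges, at B3LYP-D3(BJ)/def2-SVP. By this count C2-N5 has covered 49% of the way to its product bond order at the transition state, and C8-N5 has covered 82% of the way to its product bond order. The computed average says that the two forming and breaking bonds have made 65% of their change in bond order on average. As to where the saddle point lies on the path, the blind forecast that the transition state would be late holds: the saddle point is late.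

The two carbon-carbon bonds take part as well. The saddle point shows C2-C6 with a bond order of 1.09 at the transition state and C8-C6 with a bond order of 1.49. In the sequence of events, along the path C8-N5 changes before C2-N5, and the path runs in one stage.

The height of the climb remains. For the energy, what follows is electronic energy at ωB97M-V/def2-TZVP on geometries from B3LYP-D3(BJ)/def2-SVP in the gas phase wherever nothing else is named, with each barrier counted from the minimum at the reactant end of the path. The step comes out with a barrier of 56.9 kcal/mol in electronic energy above the minimum at the reactant end of the path at ωB97M-V/def2-TZVP//B3LYP-D3(BJ)/def2-SVP in the gas phase. Set against that number, the blind forecast of 58.0 kcal/mol for the barrier in electronic energy above the minimum at the reactant end of the path at ωB97M-V/def2-TZVP//B3LYP-D3(BJ)/def2-SVP in the gas phase lies 1.1 kcal/mol over the calculated value and counts as a hit.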